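`CC[C:5]#[N+:7][O-:2].O=C1C=C(Cl)C(=O)[CH:3]=[CH:4]1`

Start with the bonds, and take them by their labels. C5-C4 forms and O2-C3 forms; these are the two new bonds. Look at the partners: `CC[C:5]#[N+:7][O-:2]` carries the chain C5, N7, O2, with a formal positive charge on N7 and a formal negative charge on O2, and `O=C1C=C(Cl)C(=O)[CH:3]=[CH:4]1` offers the ring double bond C4-C3, which lies on the side of the ring away from the chlorine-bearing carbon. C5-N7 drops to a double bond. C4-C3 drops to a single bond. What comes out is `CC[C:5]1=[N:7][O:2][C@@H:3]2C(=O)C(Cl)=CC(=O)[C@H:4]12`, in which a new ring of five atoms is joined to the old ring of six along C4-C3. And at the saddle point? There the reacting atoms form a ring of five atoms.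

Now you want an energy. Here is the convention: what follows is electronic energy at B3LYP-D3(BJ)/def2-SVP in the gas phase wherever nothing else is named, with each barrier counted from the separated molecules. How high is the barrier at the level that found the geometries? The saddle point stands at a 1.9 kcal/mol barrier in electronic energy above the separated molecules at B3LYP-D3(BJ)/def2-SVP in the gas phase. And the other side of the step? The product lies at a reaction energy of -35.3 kcal/mol in electronic energy between the separate, relaxed molecules of the two sides at B3LYP-D3(BJ)/def2-SVP in the gas phase.

What do the other levels say, as single points on these same optimised structures? Take them by name, beginning with the relative of the geometry's own level. You get a 9.9 kcal/mol barrier in electronic energy above the separated molecules at B3LYP/6-31G(d)//B3LYP-D3(BJ)/def2-SVP in the gas phase. As for the shift, going from B3LYP-D3(BJ)/def2-SVP to B3LYP/6-31G(d)//B3LYP-D3(BJ)/def2-SVP, in electronic energy in the gas phase, raises the barrier, counted from the separated molecules, by 8.0 kcal/mol. Its answer for the whole step is a reaction energy of -30.5 kcal/mol in electronic energy between the separate, relaxed molecules of the two sides at B3LYP/6-31G(d)//B3LYP-D3(BJ)/def2-SVP in the gas phase.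

Next, keep the basis set of the geometry and change the rest. Here the result is a 1.4 kcal/mol barrier in electronic energy above the separated molecules at PBE0-D3(BJ)/def2-SVP//B3LYP-D3(BJ)/def2-SVP in the gas phase, and going from B3LYP-D3(BJ)/def2-SVP to PBE0-D3(BJ)/def2-SVP//B3LYP-D3(BJ)/def2-SVP, in electronic energy in the gas phase, moves the barrier, counted from the separated molecules, by 0.4 kcal/mol, which counts as about the same.

Then come the two levels with other basis sets. One of them yields a 7.4 kcal/mol barrier in electronic energy above the separated molecules at ωB97X-D/6-311+G(d,p)//B3LYP-D3(BJ)/def2-SVP in the gas phase. Set against the starting level, going from B3LYP-D3(BJ)/def2-SVP to ωB97X-D/6-311+G(d,p)//B3LYP-D3(BJ)/def2-SVP, in electronic energy in the gas phase, raises the barrier, counted from the separated molecules, by 5.6 kcal/mol. What about the remaining one? It returns a 10.3 kcal/mol barrier in electronic energy above the separated molecules at M06-2X/def2-TZVP//B3LYP-D3(BJ)/def2-SVP in the gas phase. For this final pair of levels, going from B3LYP-D3(BJ)/def2-SVP to M06-2X/def2-TZVP//B3LYP-D3(BJ)/def2-SVP, in electronic energy in the gas phase, raises the barrier, counted from the separated molecules, by 8.4 kcal/mol.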